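Notes on `C[c:2]1[n:1][cH:4][cH:8][n:5][n:6]1` with `[CH2:9]=[CH:7]OC(=O)OC`. In the six-membered ring the methyl group sits on C2, between N1 and N6, while C8 carries a hydrogen and lies between C4 and N5. On the alkene, the carbonate oxygen sits on C7, and C9 is a bare methylene end. Two new bonds form across the ring, C2-C9 and C8-C7. C9-C7 drops to a single bond, and N6-N5 and N1-C4 each rise to a double bond. The product, `COC(=O)O[C@H:7]1[CH2:9][C@:2]2(C)[N:1]=[CH:4][C@H:8]1[N:5]=[N:6]2`, is a bicyclic cage with N5 and N6 as an azo bridge and N1 and C4 as an imine.

From the structures one would expect the nitrogen-rich ring to be the electron-poor partner and the oxygen-bearing alkene to be the donor. The forecaster reasoned that the acyl group would pull density away from the carbonate oxygen, and that the acceleration would stay small. The methyl group on C2 should enrich the ring slightly and should nudge the barrier upward. The forecaster judged that giving up the ring's delocalization would cost little. Forming two sigma bonds should release energy, and the cage with its azo bridge should temper that gain.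

Now the numbers: barriers are counted from the separated molecules; unless something else is named they are given in electronic energy, in the gas phase, at ωB97M-V/def2-TZVP//B3LYP-D3(BJ)/def2-SVP. The calculation assigns this step a 20.8 kcal/mol barrier in electronic energy above the separated molecules at ωB97M-V/def2-TZVP//B3LYP-D3(BJ)/def2-SVP in the gas phase. The blind forecast of 23.0 kcal/mol for the barrier in electronic energy above the separated molecules at ωB97M-V/def2-TZVP//B3LYP-D3(BJ)/def2-SVP in the gas phase was 2.2 kcal/mol too high. Across the whole step, the two sides differ by a -18.8 kcal/mol reaction energy in electronic energy between the separate, relaxed molecules of the two sides at ωB97M-V/def2-TZVP//B3LYP-D3(BJ)/def2-SVP in the gas phase. As for the energy of reaction, the blind forecast of -18.0 kcal/mol for the reaction energy in electronic energy between the separate, relaxed molecules of the two sides at ωB97M-V/def2-TZVP//B3LYP-D3(BJ)/def2-SVP in the gas phase was 0.8 kcal/mol too high, which counts as a hit.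

Next, the same saddle point in the other kinds of energy. With zero-point energy included, the step carries a 22.5 kcal/mol barrier in electronic energy with zero-point energy above the separated molecules at ωB97M-V/def2-TZVP//B3LYP-D3(BJ)/def2-SVP in the gas phase. The enthalpy of activation is the enthalpy of the saddle point minus that of the separated molecules, with zero-point energy, thermal energy and the pressure-volume term added to the electronic energy. Here that kind of energy gives a 21.6 kcal/mol barrier in enthalpy above the separated molecules at ωB97M-V/def2-TZVP//B3LYP-D3(BJ)/def2-SVP in the gas phase. Free energy comes next, with a 36.7 kcal/mol barrier in free energy (harmonic, 1 atm) above the separated molecules at ωB97M-V/def2-TZVP//B3LYP-D3(BJ)/def2-SVP in the gas phase. On the cheaper level, going from electronic energy to free energy (harmonic, 1 atm) at B3LYP-D3(BJ)/def2-SVP in the gas phase raises the barrier, counted from the separated molecules, by 15.9 kcal/mol. Treating the low modes after Grimme gives a 37.1 kcal/mol barrier in free energy (low modes after Grimme, 1 atm) above the separated molecules at ωB97M-V/def2-TZVP//B3LYP-D3(BJ)/def2-SVP in the gas phase. Moving to the other standard state gives a 34.8 kcal/mol barrier in free energy (harmonic, 1 M) above the separated molecules at ωB97M-V/def2-TZVP//B3LYP-D3(BJ)/def2-SVP in the gas phase and, with the Grimme treatment, a 35.2 kcal/mol barrier in free energy (low modes after Grimme, 1 M) above the separated molecules at ωB97M-V/def2-TZVP//B3LYP-D3(BJ)/def2-SVP in the gas phase.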